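The structures as drawn are `C[Si](C)(C)[C:9]1=[CH:7][C@H:11]2[C:3](=O)[O:10][C@@H:2]1[CH:5]=[CH:6]2>>C[Si](C)(C)[c:9]1[cH:7][cH:11][cH:6][cH:5][cH:2]1.O=[C:3]=[O:10]`. As drawn, from left to right, this step is a retro-Diels-Alder loss of carbon dioxide from the bicyclic adduct of a 2-pyrone and an alkyne. In the reactant, C11 and C2 are the bridgeheads, each carrying one hydrogen. Three two-atom bridges join them: C7 and C9, C6 and C5, and C3 and O10. C3 is a carbonyl carbon bonded to C11 and O10, and O10 is bonded to C2. The trimethylsilyl group sits on C9, the alkene carbon bonded to C2. Its alkene partner C7 bears a hydrogen and is bonded to C11. Two bonds break: C11-C3 and C2-O10. The C3 and O10 bridge leaves as carbon dioxide, in which O10-C3 rises to a double bond. C9, C7, C11, C6, C5 and C2 make up the six-membered ring of trimethylsilylbenzene. C11-C7, C11-C6, C9-C2 and C2-C5, drawn single in the reactant, gain double-bond character in that ring. C7-C9 and C6-C5, drawn double in the reactant, stand in that ring as well. Every barrier is taken from the reactant at its lowest located minimum; every structure stays as optimised in the gas phase; a solvent model changes the energy alone; every barrier here is an electronic energy at B3LYP-D3(BJ)/def2-SVP. This step's barrier stands at 14.6 kcal/mol in the gas phase and at 13.6 kcal/mol in a conductor-like polarizable continuum model of acetonitrile, and the shift is -1.0 kcal/mol. In the class as counted, 367 steps, the shift of the barrier has -1.0 kcal/mol as its median and -1.8 kcal/mol to -0.2 kcal/mol as the span of eight in ten; this step is one of the counted; it lies within that span. Turning to a further step of this class, take 1.0 kcal/mol off the value in the gas phase, and the result estimates that step's barrier in the conductor-like model of acetonitrile; the margin that goes with the estimate is 0.8 kcal/mol, the farthest that the span runs from its median; no error of a continuum model is in that margin, only the spread of the shift; with 0.8 kcal/mol of margin on 1.0 kcal/mol, eight cases of ten share the sign of the shift, while its size runs from -1.8 kcal/mol to -0.2 kcal/mol. For the step at hand, 14.6 kcal/mol less 1.0 kcal/mol gives 13.6 kcal/mol, the very value computed in the conductor-like model of acetonitrile, to the tenth; had nothing been taken off, 1.0 kcal/mol would lie between the two.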